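`c1ccc([N+:1](=[CH2:9])[O-:4])cc1.CO[C:7]#[CH:5]`

Look at the ring of five atoms in which everything happens at the saddle point: C9, N1 and O4 from one molecule, C5 and C7 from the other. The three-atom partner is `c1ccc([N+:1](=[CH2:9])[O-:4])cc1`, where N1 carries a phenyl group and a formal positive charge, O4 a formal negative charge, and C9 is a methylene end. The two-atom partner is `CO[C:7]#[CH:5]`, an alkyne with a methoxy group on C7 and a hydrogen on C5.

What has to change? Read it off the product, `CO[C:7]1=[CH:5][O:4][N:1](c2ccccc2)[CH2:9]1`. C9-C7 forms and O4-C5 forms, and that closes the heterocycle. C9-N1 drops to a single bond. The triple bond of the alkyne, C7-C5, is drawn as a double bond in the product. The formal charges on N1 and O4 are gone.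

Now you want an energy, and you have to ask at once: an energy of what kind, and where were the structures found? Here is the convention: what follows is electronic energy at B3LYP-D3(BJ)/def2-SVP in the gas phase wherever nothing else is named, with each barrier counted from the separated molecules. The saddle point and the minima on both sides were optimised there, and the other two levels are single points on those structures.

How high is the climb at the geometry's own level? The calculation finds a barrier of 5.7 kcal/mol in electronic energy above the separated molecules at B3LYP-D3(BJ)/def2-SVP in the gas phase. What comes back once the ring is closed? The same treatment yields a -58.4 kcal/mol reaction energy in electronic energy between the separate, relaxed molecules of the two sides at B3LYP-D3(BJ)/def2-SVP in the gas phase.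

What does the next level say of the same saddle point? You get a barrier of 8.1 kcal/mol in electronic energy above the separated molecules at PBE0-D3(BJ)/def2-TZVP//B3LYP-D3(BJ)/def2-SVP in the gas phase. As for the shift, going from B3LYP-D3(BJ)/def2-SVP to PBE0-D3(BJ)/def2-TZVP//B3LYP-D3(BJ)/def2-SVP, in electronic energy in the gas phase, raises the barrier, counted from the separated molecules, by 2.4 kcal/mol. The product side comes out as a -59.7 kcal/mol reaction energy in electronic energy between the separate, relaxed molecules of the two sides at PBE0-D3(BJ)/def2-TZVP//B3LYP-D3(BJ)/def2-SVP in the gas phase.

And the third level? Its answer is a barrier of 8.7 kcal/mol in electronic energy above the separated molecules at ωB97X-D/def2-SVP//B3LYP-D3(BJ)/def2-SVP in the gas phase, and for the whole step a -63.5 kcal/mol reaction energy in electronic energy between the separate, relaxed molecules of the two sides at ωB97X-D/def2-SVP//B3LYP-D3(BJ)/def2-SVP in the gas phase. Against the level of the geometry, going from B3LYP-D3(BJ)/def2-SVP to ωB97X-D/def2-SVP//B3LYP-D3(BJ)/def2-SVP, in electronic energy in the gas phase, raises the barrier, counted from the separated molecules, by 3.0 kcal/mol.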